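Question: given `C=[C:5](C/[C:3](O)=[CH:4]/N)[O:1]C>>C=[C:5]1C[C@:3]1(O)[C@@H:4](N)[O:1]C`, with C3-C5 and C4-O1 to be made and C5-O1 to be broken, what barrier does the step carry in two kinds of calculation?

The class of this step gathers steps that start from one molecule, drawn from a public data set and recomputed alike, in each of which, as here, a carbon-carbon bond forms, a carbon-oxygen bond forms, a carbon-oxygen bond breaks and a carbon-carbon double bond becomes a single bond. For the class it counts which bonds change and which of them share an atom, nothing else in the molecule; no member has more than 10 non-hydrogen atoms.

The reactant is an open chain. C5 carries a methylene end through a double bond, the methoxy group through O1, and a methylene link that leads to C3. C3 bears a hydroxyl group and is double-bonded to C4, and C4 bears an amino group and one hydrogen. C3 and C5 are separated by that single methylene carbon, and O1 stands four bonds from C4. In the step C5-O1 breaks, and the methoxy group passes from C5 to C4 as C4-O1 forms. C3-C5 forms across the methylene link, and C3-C4 drops to a single bond. At the saddle point the reacting atoms C3, C4, O1 and C5 form a ring of four atoms. New in the product is a ring of three carbons: C3, C5 and the former link, with the methylene end double-bonded to C5 outside the ring. C3 now bears the hydroxyl group and C4, and C4 bears the amino group, the methoxy group and one hydrogen, both C3 and C4 being drawn as stereocentres.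

Both barriers are electronic energies in the gas phase, counted from the minimum at the reactant end of the path, on geometries from B3LYP-D3(BJ)/def2-SVP. At B3LYP/def2-SVP this step's barrier is 82.6 kcal/mol, at B3LYP-D3(BJ)/def2-SVP 82.8 kcal/mol: a move by +0.2 kcal/mol. Of its class 125 steps are computed alike: for them that move has a median of -0.6 kcal/mol, and eight of ten lie between -1.5 kcal/mol and +0.1 kcal/mol: this step lies over the upper end of that span. The class's median move, -0.6 kcal/mol, is smaller than the allowance, so it is the allowance that counts; for a next step of this class computed alike, add the class's median to its barrier at B3LYP/def2-SVP and allow 0.9 kcal/mol either way for the barrier at B3LYP-D3(BJ)/def2-SVP: of the steps counted, eight of ten or more bear that out. Taken as it is, this step's barrier at B3LYP/def2-SVP misses the one at B3LYP-D3(BJ)/def2-SVP by 0.2 kcal/mol; adding the median gives 82.0 kcal/mol and leaves 0.8 kcal/mol: within the allowance; here the barrier at B3LYP/def2-SVP taken as it is lies nearer than the sum; the allowance is the longer of the span's two sides from the median, so a step beyond the end nearer the median can still lie within the allowance. This step is itself among the 125 steps counted.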